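`CC[C:3]1=[C:6](C#N)[C@H:7]2O[C@@H:1]1[CH:4]=[CH:9]2`

The bonds that have to be broken are C7-C9 and C1-C4, in the reaction as drawn: `CC[C:3]1=[C:6](C#N)[C@H:7]2O[C@@H:1]1[CH:4]=[CH:9]2>>CC[c:3]1[c:6](C#N)[cH:7]o[cH:1]1.[CH:9]#[CH:4]`. The step drawn here, read from left to right, is a retro-Diels-Alder loss of an alkyne from a 7-oxanorbornadiene to a furan. No pair of atoms that stands unbonded in the reactant is bonded on the product side. The reactant `CC[C:3]1=[C:6](C#N)[C@@H:7]2[CH:9]=[CH:4][C@H:1]1O2` is bicyclic: a six-membered carbon ring runs through C1, C3, C6, C7, C9 and C4, and one oxygen atom spans C1 and C7, each of which also carries one hydrogen. This ring holds two carbon-carbon double bonds, one between C3 and C6, the other between C4 and C9. C3 bears an ethyl group, C6 a cyano group, and C4 and C9 one hydrogen each. C4 is attached to the rest of the reactant through C1 alone, and C9 through C7 alone. Two molecules stand on the product side. One is the furan `CC[c:3]1[cH:1]o[cH:7][c:6]1C#N`, a five-membered ring of the oxygen atom with C1, C3, C6 and C7. The other is ethyne `[CH:9]#[CH:4]`, built from C4 and C9, which a triple bond joins. With localised double bonds written in the furan, C7-C6 rises to a double bond, C3-C1 rises to a double bond, and C6-C3 drops to a single bond. One set of geometries, optimised at B3LYP-D3(BJ)/def2-SVP, serves both levels; each reaction energy is taken between the separate, relaxed molecules of the two sides; all energies are electronic energies in the gas phase. This step's reaction energy is 14.4 kcal/mol at M06-2X/def2-TZVP and 18.2 kcal/mol at ωB97M-V/def2-TZVP: the reaction energy shifts by +3.8 kcal/mol. Over 242 counted steps of this class, the same change of level shifts the reaction energy by +4.5 kcal/mol in the median, by +3.7 kcal/mol to +5.5 kcal/mol in eight of ten; this step is among those counted and lies inside that span. On a further step of the class, the class's rule gives its reaction energy at ωB97M-V/def2-TZVP as the one at M06-2X/def2-TZVP plus 4.5 kcal/mol, give or take 1.0 kcal/mol, as far as that span reaches from the median; it is the shift's spread that the margin measures: how near either level comes to the true value is another matter. On this step: 14.4 kcal/mol plus 4.5 kcal/mol gives 18.9 kcal/mol, against 18.2 kcal/mol at ωB97M-V/def2-TZVP, 0.7 kcal/mol away, inside the margin.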